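A forecaster was shown the structures, the bonds that change, the level, the medium and the question, and it could see no number of the calculation. The step in view is `C[c:1]1[n:3][n:9](-c2cc(F)cc(F)c2)[c:5](=O)[o:7]1>>C[C:1]#[N+:3][N-:9]c1cc(F)cc(F)c1.O=[C:5]=[O:7]`. As drawn, from left to right, this step is a loss of carbon dioxide from a 1,3,4-oxadiazol-2(3H)-one to a nitrile imine. The ring of `C[c:1]1[n:3][n:9](-c2cc(F)cc(F)c2)[c:5](=O)[o:7]1` has five members. Its atoms run from C1 through N3, N9, C5 and O7 and back to C1. C1 carries the methyl group, N9 carries the difluorophenyl group, and C5 carries the oxygen outside the ring. As drawn, C1-O7 and N9-C5 break. C5 and O7 leave as `O=[C:5]=[O:7]`, and C1, N3 and N9 stay joined in `C[C:1]#[N+:3][N-:9]c1cc(F)cc(F)c1`. C5-O7 rises to a double bond in the departing molecule. The drawn product has a triple bond between C1 and N3, a formal positive charge on N3 and a formal negative charge on N9.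

The forecaster reasoned that the barrier had to pay for giving up a conjugated ring with a carbamate-type unit and for making a high-energy nitrile imine. The aryl group and its two fluorines were thought to stabilise the negative end of the dipole. The methyl group was thought to give mild support to the positive end. The forecaster judged these aids to be insufficient to remove the cost. The step should be endothermic, so the transition state should lie on the product side. The forecaster judged N9-C5 to be an amide-type bond and C1-O7 an ester-type bond. Each of the two should be considerably stretched at the transition state. The forecaster pictured stretched bonds and a reorganisation toward a linear nitrilium-like unit, and it concluded that the transition state would be late.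

The calculation starts from the same drawing. Barriers are counted from the reactant at its lowest located minimum; unless something else is named they are given in electronic energy, in the gas phase, at ωB97X-D/def2-SVP//B3LYP-D3(BJ)/def2-SVP. The step as a whole carries a 49.9 kcal/mol reaction energy in electronic energy between the separate, relaxed molecules of the two sides at ωB97X-D/def2-SVP//B3LYP-D3(BJ)/def2-SVP in the gas phase. How high is the climb to the saddle point? Keeping the structures of the saddle point and of the minima on both sides as B3LYP-D3(BJ)/def2-SVP gave them, the barrier in electronic energy above the reactant at its lowest located minimum in the gas phase is 53.6 kcal/mol at B3LYP-D3(BJ)/def2-SVP, 54.7 kcal/mol at B3LYP/6-31G(d), 57.4 kcal/mol at M06-2X/6-311+G(d,p), 58.5 kcal/mol at PBE0-D3(BJ)/def2-TZVP and 60.4 kcal/mol at ωB97X-D/def2-SVP. The blind forecast of 40.0 kcal/mol for the barrier in electronic energy above the reactant at its lowest located minimum at ωB97X-D/def2-SVP//B3LYP-D3(BJ)/def2-SVP in the gas phase lies 20.4 kcal/mol under the calculated value.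

The structure at the top of that climb has a single imaginary frequency of 364i cm-1. How far apart do the ring atoms stand there? The path takes the bond between O7 and C1 from a C1-O7 distance of 1.36 Å at the reactant end of the path to a C1-O7 distance of 2.27 Å at the transition state. The forecast of 2.00 Å for C1-O7 is 0.27 Å shorter than the calculated value. The bond between N9 and C5 goes from an N9-C5 distance of 1.39 Å at the reactant end of the path to an N9-C5 distance of 1.78 Å at the transition state. The forecast of 2.10 Å for N9-C5 is 0.32 Å longer than the calculated value. The motion across the saddle point divides between these two bonds: of the stretching of the two breaking bonds in the imaginary mode, C1-O7 makes up 63%, and of the stretching of the two breaking bonds in the imaginary mode, N9-C5 makes up 37%.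

Lengths are one measure of the change, and the electrons give another. By bond order is meant the Wiberg bond order in the IAO basis, by charge the IAO charge, at B3LYP-D3(BJ)/def2-SVP. The atoms of the departing molecule come first: O7 moves from a charge of -0.30 e on O7 at the reactant end of the path to a charge of -0.48 e on O7 at the transition state. Its neighbour C5 moves from a charge of 0.54 e on C5 at the reactant end of the path to a charge of 0.59 e on C5 at the transition state. On the other side of the ring, C1 moves from a charge of 0.33 e on C1 at the reactant end of the path to a charge of 0.25 e on C1 at the transition state.

How far has each bond come at the saddle point? The bonds that stay within the fragments stand at a bond order of 2.23 for C1-N3, a bond order of 1.61 for C5-O7 and a bond order of 1.23 for N3-N9. For the two ring bonds that open, the bond order of C1-O7 at the transition state, 0.16, is smaller than that of N9-C5, 0.52. Measured against the product, C1-O7 has covered 85% of the way to its product bond order at the transition state, and N9-C5 has covered 55% of the way to its product bond order. C1-O7 is further along than N9-C5 at the transition state. Along the path the bonds change in one stage. The two breaking bonds have made 70% of their change in bond order on average at the transition state. The blind forecast that the transition state would be late holds: this is a late transition state. With the geometries unchanged, a better level, ωB97M-V/def2-TZVP, gives this step a barrier of 59.1 kcal/mol and a reaction energy of +47.5 kcal/mol.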